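`O=c1o[cH:3][cH:4][cH:7][cH:6]1.C1CC1[CH:5]=[CH2:8]>>O=C1O[C@@H:3]2[CH:4]=[CH:7][C@H:6]1[C@@H:5](C1CC1)[CH2:8]2`

`O=c1o[cH:3][cH:4][cH:7][cH:6]1.N#Cc1cccc([CH:5]=[CH2:8])c1>>N#Cc1cccc([C@H:5]2[C@@H:6]3C(=O)O[C@@H:3]([CH:4]=[CH:7]3)[CH2:8]2)c1`

The two reactions shown share their class: either one, taken from left to right as drawn, is a Diels-Alder reaction of a 2-pyrone with an alkene.

The cyclopropyl member and the 3-cyanophenyl member start from the same pyrone. From the ring oxygen to the carbonyl carbon, its ring reads C3, C4, C7, C6. In each member the alkene has a methylene end, C8, and a carbon that carries the group, C5. The left-hand side of each reaction is two separate molecules, this pyrone and the alkene. The right-hand side of each is one molecule, a bridged bicyclic lactone.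

For both members the drawing shows the same changes. The right-hand side has two new single bonds, C6-C5 and C3-C8. Three double bonds of the left-hand side are gone: C5-C8 drops to a single bond, and in the pyrone ring C4-C3 and C6-C7 each drop to a single bond. C7-C4 rises to a double bond.

The one group that is changed is the group on C5: a cyclopropyl ring in the cyclopropyl member, a 3-cyanophenyl ring in the 3-cyanophenyl member. On the left-hand side it sits directly on an alkene carbon whose bonds change. On the right-hand side it sits on that same carbon, now a ring carbon bonded to C6 and C8. In the 3-cyanophenyl member the cyano group stands further off, at the meta position of the benzene ring, on neither side attached to an atom whose bonds change.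

Only the kind of energy changes; level and medium stay B3LYP-D3(BJ)/def2-SVP and the gas phase; right-hand side less left-hand side, taken between the separate, relaxed molecules of the two sides: that is either member's reaction energy; the same structures, optimised at B3LYP-D3(BJ)/def2-SVP, are used for both kinds of energy, and the harmonic frequencies come from that level; which member has the lower, that is the more negative, reaction energy is said only for differences above 1.0 kcal/mol; each free energy is that of ideal gases at 1 atm and 298.15 K; a product that is one molecule has less free motion than the two reactants had, and only the free energy counts that loss of entropy.

For the reaction energy in electronic energy the calculation returns -25.6 kcal/mol for the cyclopropyl member and -23.4 kcal/mol for the 3-cyanophenyl member; the difference comes to 2.2 kcal/mol, and the lower value belongs to the cyclopropyl member.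

The reaction energies in free energy are -7.0 kcal/mol (the cyclopropyl member) and -4.6 kcal/mol (the 3-cyanophenyl member); the cyclopropyl member's reaction energy is the lower of the two, by 2.4 kcal/mol.

The difference, the 3-cyanophenyl member's reaction energy less the cyclopropyl member's, is what a formal exchange would cost or give: the 3-cyanophenyl member's reaction forwards together with the cyclopropyl member's backwards.

On going from electronic energy to free energy the reaction energy of the cyclopropyl member shifts by +18.6 kcal/mol, the one of the 3-cyanophenyl member by +18.8 kcal/mol; the difference between the two changes by 0.2 kcal/mol, from +2.2 kcal/mol to +2.4 kcal/mol.

For this class the count runs over 178 pairs, which draw on 125 reactions: a reaction energy shifts by 18.7 kcal/mol in the median, a difference by 0.3 kcal/mol (sizes only); eight in ten differences change by 0.7 kcal/mol at most; 124 pairs can be ranked in electronic energy, and in free energy the ranking is unchanged in 109, reversed in none and lost, as too close, in 15; this pair was itself counted.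

Given a further pair from this class, no correction is applied: the difference in electronic energy is taken over in free energy, and eight times out of ten that misses by 0.7 kcal/mol or less; in 109 of the 124 ranked pairs the lower member stays the same; for a single reaction energy the median shift is 18.7 kcal/mol, two times the difference's 0.3 kcal/mol or more; agreement between the two settings is counted; the accuracy of the harmonic treatment is a separate matter.

For this pair the rule is off by 0.2 kcal/mol, a miss within the 0.7 kcal/mol that covers eight pairs in ten; and the cyclopropyl member keeps the lower reaction energy from electronic energy to free energy.

How often such an estimate holds was counted on some computed cases of the class; for further cases it may hold less often.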